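The step `N#CC[C@@H:5]1[CH:8]=[CH:7][C:6]1=O>>N#CC/[CH:5]=[CH:8]\[CH:7]=[C:6]=O` asks for one bond to break, C6-C5, the ring bond between the carbonyl carbon and the carbon that carries the cyano-bearing methylene group. The drawing marks no bond to form between atoms that were apart. The remaining ring bonds are redrawn. C6-C7 rises to a double bond. C8-C5 rises to a double bond. C7-C8 drops to a single bond. The four-membered ring of the reactant is gone in the product, an open chain that runs from the methylene group through C5, C8, C7 and C6 to the oxygen. The carbon-oxygen double bond and the cyano group are drawn alike on both sides.

The step drawn here, read from left to right, is an electrocyclic ring opening of a cyclobutenone to a vinylketene.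

The saddle point and the minima on both sides were optimised at B3LYP-D3(BJ)/def2-SVP; every other level here is a single point on those geometries. The drawing leaves two questions open. How high is the barrier to breaking C6-C5? What reaction energy lies between the ring and the chain? The other levels add a third: how far do the numbers differ from one level to the next?

What follows is electronic energy at B3LYP-D3(BJ)/def2-SVP in the gas phase, with each barrier counted from the reactant at its lowest located minimum, wherever nothing else is named. The calculation arrives at a barrier that comes to 28.2 kcal/mol in electronic energy above the reactant at its lowest located minimum at B3LYP-D3(BJ)/def2-SVP in the gas phase. For the step as a whole it yields a reaction energy that comes to -5.6 kcal/mol in electronic energy between the reactant and the product, each at its lowest located minimum at B3LYP-D3(BJ)/def2-SVP in the gas phase.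

Next comes B3LYP-D3(BJ)/6-31G(d), the first of the two single points. Its figure for the saddle point is a barrier that comes to 28.2 kcal/mol in electronic energy above the reactant at its lowest located minimum at B3LYP-D3(BJ)/6-31G(d)//B3LYP-D3(BJ)/def2-SVP in the gas phase. On those geometries the step as a whole carries a reaction energy that comes to -3.7 kcal/mol in electronic energy between the reactant and the product, each at its lowest located minimum at B3LYP-D3(BJ)/6-31G(d)//B3LYP-D3(BJ)/def2-SVP in the gas phase. Set against B3LYP-D3(BJ)/def2-SVP, B3LYP-D3(BJ)/6-31G(d)//B3LYP-D3(BJ)/def2-SVP moves the barrier, counted from the reactant at its lowest located minimum, by 0.0 kcal/mol: the two values count as about the same; both barriers are in electronic energy in the gas phase.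

The remaining level is B3LYP-D3(BJ)/def2-TZVP. Here the saddle point comes out with a barrier that comes to 26.9 kcal/mol in electronic energy above the reactant at its lowest located minimum at B3LYP-D3(BJ)/def2-TZVP//B3LYP-D3(BJ)/def2-SVP in the gas phase. The ring and the chain are linked by a reaction energy that comes to -7.6 kcal/mol in electronic energy between the reactant and the product, each at its lowest located minimum at B3LYP-D3(BJ)/def2-TZVP//B3LYP-D3(BJ)/def2-SVP in the gas phase. Set against B3LYP-D3(BJ)/def2-SVP, B3LYP-D3(BJ)/def2-TZVP//B3LYP-D3(BJ)/def2-SVP lowers the barrier, counted from the reactant at its lowest located minimum, by 1.3 kcal/mol; both barriers are in electronic energy in the gas phase.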